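What can be read off the drawings before any number is asked for? Both reactants are five-membered rings that hold one sulfur atom with two oxygens on it, `CC(C)(C)[C@@H:7]1[CH:4]=[CH:8][CH2:3][S:5]1(=O)=O` for the tert-butyl member and `CC(C)O[C@@H:7]1[CH:4]=[CH:8][CH2:3][S:5]1(=O)=O` for the isopropoxy member. Of the four ring carbons, C7 and C3 are the two bonded to S5, and C4 and C8 carry the ring double bond. The varied group stands directly on C7, an atom that loses a bond, while C3 is a plain methylene end. What must happen is also fixed by the drawings: C7-S5 breaks and C3-S5 breaks. C7-C4 and C8-C3 each rise to a double bond, C4-C8 drops to a single bond, sulfur dioxide leaves, and a diene remains. In labels, the tert-butyl member runs `CC(C)(C)[C@@H:7]1[CH:4]=[CH:8][CH2:3][S:5]1(=O)=O>>CC(C)(C)/[CH:7]=[CH:4]/[CH:8]=[CH2:3].O=[S:5]=O`, and the isopropoxy member has the same bonds changing.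

What should an oxygen on C7 do, set against a saturated carbon group? The forecaster reasoned that the oxygen lone pair would weaken C7-S5 in the reactant. It reasoned that the oxygen would also conjugate with the forming diene and stabilise it. The tert-butyl group was expected to give no such electronic help. The forecaster concluded that the isopropoxy member would have the lower barrier by a clear but moderate gap.

Energies are given in electronic energy at ωB97M-V/def2-TZVP//B3LYP-D3(BJ)/def2-SVP in the gas phase, unless something else is named, and a barrier is counted from the reactant at its lowest located minimum. On the direction of the effect, the blind forecast that the isopropoxy member would have the lower barrier holds: the barrier in electronic energy above the reactant at its lowest located minimum at ωB97M-V/def2-TZVP//B3LYP-D3(BJ)/def2-SVP in the gas phase for the tert-butyl member, 31.0 kcal/mol, is higher than that for the isopropoxy member, 24.6 kcal/mol. The blind forecast of 3.0 kcal/mol for the gap by which the isopropoxy member would lie below the other, both barriers taken in electronic energy above the reactant at its lowest located minimum at ωB97M-V/def2-TZVP//B3LYP-D3(BJ)/def2-SVP in the gas phase, came out 3.4 kcal/mol too small. In the calculation, the barrier in electronic energy above the reactant at its lowest located minimum at ωB97M-V/def2-TZVP//B3LYP-D3(BJ)/def2-SVP in the gas phase of the isopropoxy member lies 6.4 kcal/mol below that of the tert-butyl member.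

That is an energy and nothing more, and the sceptic wants to see the transition states themselves. A word on terms comes first: by bond order is meant the Wiberg bond order in the IAO basis, by charge the IAO charge, at B3LYP-D3(BJ)/def2-SVP. The group stands on C7. The bond to ask about next is C7-S5, set against C3-S5. At the transition state of the tert-butyl member, C7-S5 and C3-S5 are about equally far along, whereas C7-S5 is further along than C3-S5 at the transition state of the isopropoxy member. How evenly do the two bonds change, then? The synchronicity at the transition state of the tert-butyl member, 0.96, is larger than that at the transition state of the isopropoxy member, 0.73. And how far have they come on average? The mean share of their change in bond order that the two breaking bonds have made at the transition state of the tert-butyl member, 56%, is larger than that at the transition state of the isopropoxy member, 48%. Where on the path does each saddle point stand? The transition state is central in both members.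

What has to be known next is where the charge sits. For the sulfur atom, the charge on S5 at the transition state of the tert-butyl member, 1.50 e, and that at the transition state of the isopropoxy member, 1.49 e, are about the same. At the carbon with the varied group, the charge on C7 at the transition state of the isopropoxy member, 0.06 e, is more positive than that at the transition state of the tert-butyl member, -0.14 e. At the methylene end, the charge on C3 at the transition state of the tert-butyl member, -0.33 e, is more positive than that at the transition state of the isopropoxy member, -0.39 e.

Where does each step end, once the two molecules have separated? The reaction energy in electronic energy between the separate, relaxed molecules of the two sides at ωB97M-V/def2-TZVP//B3LYP-D3(BJ)/def2-SVP in the gas phase for the tert-butyl member, 16.0 kcal/mol, is higher than that for the isopropoxy member, 10.8 kcal/mol. And with the method used for the geometries? The barrier in electronic energy above the reactant at its lowest located minimum at B3LYP-D3(BJ)/def2-SVP in the gas phase for the isopropoxy member, 11.8 kcal/mol, is lower than that for the tert-butyl member, 18.3 kcal/mol.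

Does the charge on C3 at the transition state go along with the barrier here?

In this pair the lower barrier in electronic energy above the reactant at its lowest located minimum at ωB97M-V/def2-TZVP//B3LYP-D3(BJ)/def2-SVP in the gas phase goes with the more negative charge on C3 at the transition state.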